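Formyl member, then hydroxymethyl member: `C[C@@H]1[C@@H](C=O)[C@H:7]2[CH:2]=[CH:9][C@@H:5]1[N:6]=[N:4]2>>C[C@@H]1[C@@H](C=O)[CH:7]=[CH:2][CH:9]=[CH:5]1.[N:6]#[N:4]` `C[C@@H]1[C@@H](CO)[C@H:7]2[CH:2]=[CH:9][C@@H:5]1[N:6]=[N:4]2>>C[C@@H]1[C@@H](CO)[CH:7]=[CH:2][CH:9]=[CH:5]1.[N:6]#[N:4]`

As drawn, from left to right, either reaction is a retro-Diels-Alder loss of dinitrogen from the bridged adduct of an azine and an alkene or allene.

Same in the formyl member and the hydroxymethyl member: the whole reacting core. Each reactant is a bicycle with bridgehead carbons C5 and C7, linked by three bridges of two atoms each. One bridge is the nitrogen-nitrogen double bond N6-N4, with N6 on C5 and N4 on C7. The second is the alkene C2-C9, with C9 on C5 and C2 on C7. The third is a saturated two-carbon bridge. Every ring of the drawing has six atoms.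

Two bonds break: C5-N6 and N4-C7. No new bond joins atoms that were apart. C5-C9 rises to a double bond, C7-C2 rises to a double bond, and C2-C9 drops to a single bond. N6-N4 becomes the triple bond of dinitrogen.

The one change is on the saturated bridge. Its carbon attached to C5 carries a methyl group. Its carbon attached to C7 carries the formyl group in the formyl member and the hydroxymethyl group in the hydroxymethyl member. That unlabelled carbon stands next to C7, an atom that loses a bond, and itself keeps all its bonds.

Each member gives dinitrogen and a cyclohexadiene, with the methyl group and the changed group on its two neighbouring saturated ring carbons.

A barrier means, for both members, the height above the reactant at its lowest located minimum; no lower barrier is named where the two lie within 1.0 kcal/mol; the level B3LYP-D3(BJ)/def2-SVP and the gas phase apply to every barrier here; no structure is optimised anew for the other kind of energy: geometries and harmonic frequencies are those of B3LYP-D3(BJ)/def2-SVP; 298.15 K and 1 atm, ideal gas, are the conditions of the free energies.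

In electronic energy the barrier is 6.4 kcal/mol for the formyl member and 8.0 kcal/mol for the hydroxymethyl member, a gap of 1.6 kcal/mol with the formyl member as the lower.

The barriers in free energy are 4.5 kcal/mol for the formyl member and 5.6 kcal/mol for the hydroxymethyl member; between the two lies a gap of 1.1 kcal/mol, the formyl member being the lower.

Going from electronic energy to free energy, the barrier of the formyl member moves by -1.9 kcal/mol, that of the hydroxymethyl member by -2.4 kcal/mol: the gap (the hydroxymethyl member's barrier less the formyl member's) goes from +1.6 kcal/mol to +1.1 kcal/mol and so moves by 0.5 kcal/mol.

Taking the counted pairs of the class together, 416 pairs of 385 reactions, the median size of a barrier's move is 2.2 kcal/mol, that of a gap's move 0.1 kcal/mol; 0.3 kcal/mol or less is the move of eight gaps in ten; of the 71 pairs with a called gap in electronic energy the order is the same in free energy for 44, the other way round for none and too close to call for 27; the class's count takes in this pair too.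

Turning to a further pair of the class, carry the gap over from electronic energy to free energy unchanged and allow 0.3 kcal/mol, which covers eight cases of ten; a single barrier is another matter: its median move, 2.2 kcal/mol, is at least twice the gap's, 0.1 kcal/mol; none of these numbers says how accurate the harmonic treatment is.

For this pair the gap's move is 0.5 kcal/mol: beyond the 0.3 kcal/mol that covers eight cases of ten; the pair's order holds: the formyl member has the lower barrier in electronic energy and in free energy.

How often such an estimate holds was counted on some computed cases of the class; for further cases it may hold less often.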